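Let us begin with what sits on the reacting atoms in `C[NH:4][C:9]#N.C[C:7](C)=[CH:2]N>>C[C:7](C)([C:9]#N)[CH:2](N)[NH:4]C`. On the left, N4 carries a methyl group and one hydrogen, and it is bonded to C9, the carbon of a cyano group. In the second molecule, C7 carries two methyl groups and is double-bonded to C2, and C2 carries one hydrogen and an amino group. On the right, C7 keeps its two methyl groups and also carries C9, while C2 keeps its amino group and hydrogen and also carries N4. No charge is drawn on any of the three species, and the triple bond of the cyano group is drawn on both sides.

Reading across the arrow, two bonds form, C9-C7 and N4-C2, and one breaks, N4-C9. C7-C2 drops to a single bond. C9 trades one neighbour for another, N4 for C7, and N4 trades C9 for C2. The reacting atoms C9, C7, C2 and N4 form a ring of four atoms at the transition state.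

What should happen, going by the structures alone? The forecaster reasoned that the lone pair of the amino group on C2 would push electron density onto C7. It reasoned that C9 would be the electrophilic carbon, with N4 a competent leaving group once C9 was attacked. C9-C7 should then change before N4-C2. The forecaster expected N4 to swing over to C2 only afterwards, with N4-C9 breaking in the same motion. That would make a path in two stages through its one transition state. The forecaster argued that N4 would have to bridge C9 and C2 with poor orbital overlap, and that the cyano group would have to bend out of line. The forecaster assumed that nothing beyond the amino and cyano groups would activate the two molecules. The barrier should therefore be high. The forecaster concluded that the transition state would be central.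

Now we turn to the calculation and walk the path from the reactant end. Barriers are counted from the complex of the two partners; unless something else is named they are given in electronic energy, in the gas phase, at B3LYP-D3(BJ)/def2-SVP. The bond orders are of Wiberg's kind, in the IAO basis. Our eyes go to the gap between C9 and C7, the gap between N4 and C2, and the bond that holds N4 to C9. 3% into the stretch of the path in which the bonds change, the electronic energy at B3LYP-D3(BJ)/def2-SVP in the gas phase stands at 20.3 kcal/mol above the complex of the two partners; C9-C7 is 2.35 Å long (bond order 0.09), N4-C2 is 2.67 Å long (0.01), N4-C9 is 1.37 Å long (1.11).

We keep those entries on the board and mark the saddle point next. Where on the stretch does it lie? The transition state comes at 50% of the stretch of the path in which the bonds change. The blind forecast that the transition state would be central holds: judged by how far the bond changes have come, the transition state is central.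

How high is that point? The climb to the saddle point comes out as a barrier of 42.9 kcal/mol in electronic energy above the complex of the two partners at B3LYP-D3(BJ)/def2-SVP in the gas phase. Beside it stands a barrier of 45.6 kcal/mol in electronic energy above the complex of the two partners at ωB97M-V/def2-TZVP//B3LYP-D3(BJ)/def2-SVP in the gas phase. For the height, the blind forecast of 39.0 kcal/mol for the barrier in electronic energy above the complex of the two partners at B3LYP-D3(BJ)/def2-SVP in the gas phase lies 3.9 kcal/mol under the calculated value.

Next we hold the changing bonds up against one another at the saddle point. At the transition state, N4-C2 is less advanced than C9-C7, and at the transition state, N4-C9 is less advanced than C9-C7.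

Do the bonds change together, or one after the other? We can pin one mark on each bond to answer that. C9-C7 is half changed at 29% of the stretch of the path in which the bonds change, N4-C2 is half changed at 57% of that stretch, and N4-C9 is half changed at 64% of that stretch. Along the path N4-C9 lags behind C9-C7. On the sequence of the two forming bonds, the blind forecast that C9-C7 would change before N4-C2 along the path holds: along the path C9-C7 changes before N4-C2. The forecast that the path would run in two stages does not hold: the path has a single stage.

We go on past the saddle point and read the same three bonds again, with an eye on the gap between N4 and C2 and on the bond between N4 and C9. 74% into the stretch of the path in which the bonds change, the electronic energy at B3LYP-D3(BJ)/def2-SVP in the gas phase stands at 28.2 kcal/mol above the complex of the two partners; C9-C7 is 1.52 Å long (bond order 0.93), N4-C2 is 1.71 Å long (0.77), N4-C9 is 1.77 Å long (0.43). At 74% of that stretch the path is not yet at its end: the energy there lies 42.5 kcal/mol above the minimum at the product end of the path. The calculation gives a reaction energy in electronic energy between the minima at the two ends of the path at B3LYP-D3(BJ)/def2-SVP in the gas phase that comes to -14.3 kcal/mol.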